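One partner, `C[C:1](=[O:2])[CH:5]=[C:3]=[O:4]`, carries a methyl group and the carbonyl oxygen O2 on C1; C1 is joined through C5, which bears one hydrogen, to the ketene carbon C3, and C3 carries O4. The other partner, `CCOC(=O)[C:9]#[CH:8]`, is an alkyne with the ethyl ester group on C9, while its neighbour C8 bears a hydrogen and nothing else. The reaction as drawn is `C[C:1](=[O:2])[CH:5]=[C:3]=[O:4].CCOC(=O)[C:9]#[CH:8]>>CCOC(=O)[c:9]1[c:3](=[O:4])[cH:5][c:1](C)[o:2][cH:8]1`. Two bonds form, O2-C8 and C3-C9, so the carbonyl oxygen of one partner ends up on the hydrogen-bearing alkyne carbon, and the ketene carbon on the ester-bearing one. The product contains a six-membered ring with one oxygen atom in it. Within that ring O2-C1 drops to a single bond, C5-C3 drops to a single bond, C8-C9 drops from a triple to a double bond and C1-C5 rises to a double bond. As drawn, from left to right, this step is a [4+2] cycloaddition of an alpha-oxoketene with an alkyne to a 4H-pyran-4-one.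

How high is the climb to its saddle point, and which number deserves the name of the barrier? Which kind of energy is meant, and from which zero is it counted? For all that comes next, the level is ωB97M-V/def2-TZVP//B3LYP-D3(BJ)/def2-SVP in the gas phase and the energies are given in electronic energy, unless something else is named; a barrier is counted from the separated molecules. The calculation gives a 20.2 kcal/mol barrier in electronic energy above the separated molecules at ωB97M-V/def2-TZVP//B3LYP-D3(BJ)/def2-SVP in the gas phase.

What happens as further terms join the bare electronic energy? Zero-point energy is the vibrational energy that every molecule keeps even in its lowest state. With this term included, the step has a 21.1 kcal/mol barrier in electronic energy with zero-point energy above the separated molecules at ωB97M-V/def2-TZVP//B3LYP-D3(BJ)/def2-SVP in the gas phase. Next comes a 20.8 kcal/mol barrier in enthalpy above the separated molecules at ωB97M-V/def2-TZVP//B3LYP-D3(BJ)/def2-SVP in the gas phase. What does the step look like once free energy enters? The harmonic treatment yields a 32.9 kcal/mol barrier in free energy (harmonic, 1 atm) above the separated molecules at ωB97M-V/def2-TZVP//B3LYP-D3(BJ)/def2-SVP in the gas phase. The low modes can be treated after Grimme, and that treatment yields a 34.4 kcal/mol barrier in free energy (low modes after Grimme, 1 atm) above the separated molecules at ωB97M-V/def2-TZVP//B3LYP-D3(BJ)/def2-SVP in the gas phase. Which number belongs to the other standard state? The harmonic treatment there has a 31.0 kcal/mol barrier in free energy (harmonic, 1 M) above the separated molecules at ωB97M-V/def2-TZVP//B3LYP-D3(BJ)/def2-SVP in the gas phase. The treatment after Grimme there has a 32.5 kcal/mol barrier in free energy (low modes after Grimme, 1 M) above the separated molecules at ωB97M-V/def2-TZVP//B3LYP-D3(BJ)/def2-SVP in the gas phase.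

How far apart do the two zeros lie? Counted from the complex of the two partners the barrier in electronic energy at B3LYP-D3(BJ)/def2-SVP in the gas phase is 6.9 kcal/mol higher than counted from the separated molecules. Keep basis-set superposition in mind: with a double-zeta basis, partners that sit close use each other's basis functions, so the complex and the saddle point both come out a few kcal/mol too low relative to the separated molecules. Where, then, does the saddle point stand above the complex itself? From that minimum, the step has a 24.9 kcal/mol barrier in electronic energy above the complex of the two partners at ωB97M-V/def2-TZVP//B3LYP-D3(BJ)/def2-SVP in the gas phase. The free-energy counterpart is a 26.6 kcal/mol barrier in free energy (low modes after Grimme, 1 M) above the complex of the two partners at ωB97M-V/def2-TZVP//B3LYP-D3(BJ)/def2-SVP in the gas phase.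

Where does the step lead? The path shows a reaction energy in electronic energy between the minima at the two ends of the path at ωB97M-V/def2-TZVP//B3LYP-D3(BJ)/def2-SVP in the gas phase that comes to -55.1 kcal/mol. The drawn step has a reaction energy in electronic energy between the minima at the two ends of the path at B3LYP-D3(BJ)/def2-SVP in the gas phase that comes to -59.6 kcal/mol.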